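What happens, bond by bond, in `C[C:10]1=[CH:8][CH:5]=[C:3](c2ccco2)[CH2:1][S:9](=O)(=O)[CH2:7]1>>C[C:10](/[CH:8]=[CH:5]\[C:3](c1ccco1)=[CH2:1])=[CH2:7].O=[S:9]=O`?

Let us read the drawing before anything else. S9 bears two oxygens and sits in a ring of seven atoms. Its two ring neighbours are the methylene carbons C1 and C7. C1 is bonded to C3, which carries a furan ring. C7 is bonded to C10, which carries a methyl group. C5 and C8 link C3 to C10, and the ring has one double bond at C3 and another at C10. Two bonds break, C1-S9 and C7-S9. As drawn, C1-C3, C5-C8 and C10-C7 each rises to a double bond, while C3-C5 and C8-C10 each drops to a single bond. The step drawn here, read from left to right, is a cheletropic loss of sulfur dioxide from a 2,7-dihydrothiepine 1,1-dioxide to a hexa-1,3,5-triene whose middle double bond is cis along the chain.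

So what should one expect from these structures alone? The forecaster expected C1-S9 to stretch ahead of C7-S9. It reasoned, mistakenly, that density on C1 could spread through C3 into the furan ring (C3 is the middle carbon of an allyl unit, so such density spreads to C5 and C10 instead), and on that premise it judged that the methyl group on C10 would be a weaker partner for C7. The forecaster concluded that C7-S9 would break only behind the saddle point, and that the path should divide into two stages. The forecaster judged that the barrier should lie below that of a five-membered sulfone, and that the sigma bonds to sulfur would still cost energy. The forecaster reasoned that the first bond would be nearly broken at the saddle point, and it pictured that saddle point midway along the path.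

Now for the calculation, walking from the reactant end toward the product end. The level is B3LYP-D3(BJ)/def2-SVP in the gas phase and the energies are given in electronic energy, unless something else is named; a barrier is counted from the minimum at the reactant end of the path. Bond orders are Wiberg bond orders in the IAO basis.

Keep your eye on S9 and its two carbon neighbours: at 2% of the stretch of the path in which the bonds change the electronic energy at B3LYP-D3(BJ)/def2-SVP in the gas phase is 6.8 kcal/mol above the minimum at the reactant end of the path, with C1-S9 at 1.83 Å (bond order 0.73), C7-S9 at 1.95 Å (0.65).

Where does the transition state lie? The transition state lies at 53% of the stretch of the path in which the bonds change. The blind forecast that the transition state would be central holds: judged by how far the bond changes have come at the transition state, 56% on average (under 40% early, over 60% late), the transition state is central; the per cent of the stretch says where it lies on the way, which is another measure.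

How high is the climb to it? The climb comes out as a 37.7 kcal/mol barrier in electronic energy above the minimum at the reactant end of the path at ωB97M-V/def2-TZVP//B3LYP-D3(BJ)/def2-SVP in the gas phase. Beside it stands a 20.5 kcal/mol barrier in electronic energy above the minimum at the reactant end of the path at B3LYP-D3(BJ)/def2-SVP in the gas phase. The blind forecast of 27.0 kcal/mol for the barrier in electronic energy above the minimum at the reactant end of the path at B3LYP-D3(BJ)/def2-SVP in the gas phase lies 6.5 kcal/mol over the calculated value.

And do C1-S9 and C7-S9 change together or one after the other? C7-S9 reaches half of its change at 34% of the stretch of the path in which the bonds change, and C1-S9 reaches half of its change at 63% of that stretch. At the transition state, C7-S9 is further along than C1-S9. On the sequence, the blind forecast that C1-S9 would change before C7-S9 along the path does not hold: along the path C1-S9 lags behind C7-S9. For the shape of the path as a whole, the forecast that the path would run in two stages does not hold: the path runs in one stage.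

Return once more to the two bonds at S9: at 74% of the stretch of the path in which the bonds change the electronic energy at B3LYP-D3(BJ)/def2-SVP in the gas phase is 18.6 kcal/mol above the minimum at the reactant end of the path, with C1-S9 at 2.29 Å (bond order 0.29), C7-S9 at 2.78 Å (0.06).

At 74% of that stretch the path is not yet at its end: the energy there lies 4.9 kcal/mol above the minimum at the product end of the path. The calculation gives a 13.7 kcal/mol reaction energy in electronic energy between the minima at the two ends of the path at B3LYP-D3(BJ)/def2-SVP in the gas phase. This step's reaction energy is better taken from ωB97M-V/def2-TZVP, which on the same geometries gives +25.0 kcal/mol.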